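Two carbon-carbon bonds have to be made between the furan `Br[c:8]1[cH:4][cH:7]o[cH:3]1` and the alkene `O=[N+]([O-])/[CH:1]=[CH:9]/C(F)(F)F`, and there are two ways of pairing the ends. In the meta pairing the new bonds are C7-C9 and C3-C1; in the para pairing they are C7-C1 and C3-C9. The furan ends are C7 and C3, both bonded to the ring oxygen. C3 stands next to C8, which bears the bromine, and C7 stands next to C4, which bears a hydrogen. The alkene ends are C1, which bears the nitro group, and C9, which bears the trifluoromethyl group. In each pairing C7-C4 and C8-C3 drop to single bonds, the alkene bond between C1 and C9 drops to a single bond, and C4-C8 rises to a double bond. The reacting atoms form a ring of six atoms at every transition state. Each pairing comes in an endo and an exo form, which gives four paths: exo meta to `O=[N+]([O-])[C@H]1[C@H](C(F)(F)F)[C@@H]2C=C(Br)[C@H]1O2`, endo meta to `O=[N+]([O-])[C@@H]1[C@@H](C(F)(F)F)[C@@H]2C=C(Br)[C@H]1O2`, endo para to `O=[N+]([O-])[C@H]1[C@H](C(F)(F)F)[C@@H]2O[C@H]1C=C2Br` and exo para to `O=[N+]([O-])[C@@H]1[C@@H](C(F)(F)F)[C@@H]2O[C@H]1C=C2Br`. The four products are oxygen-bridged bicycles that keep the bromine on the remaining double bond. Three questions are open. How far has each new bond come at each saddle point? How is charge spread over the four ends? How high is each barrier?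

A convention comes before the bonds: the bond orders are of Wiberg's kind, in the IAO basis and the charges are IAO charges, at B3LYP-D3(BJ)/def2-SVP. On the exo meta path, C7-C9 has made 49% of its change in bond order at the transition state of the exo meta path, and C3-C1 has made 39% of its change in bond order. The four ends of this saddle point carry 0.07 e on C7, 0.07 e on C3 and -0.21 e on C9, and the nitro-bearing carbon holds -0.13 e on C1. On the endo meta path, C7-C9 has made 50% of its change in bond order at the transition state of the endo meta path, and C3-C1 has made 37% of its change in bond order. Its alkene carbons carry -0.20 e on C9 and -0.13 e on C1. The para pairing exchanges the partners of the furan ends. On the endo para path, C7-C1 has made 33% of its change in bond order at the transition state of the endo para path, and C3-C9 has made 52% of its change in bond order. Here the alkene carbons carry -0.14 e on C1 and -0.19 e on C9. On the exo para path, C7-C1 has made 35% of its change in bond order at the transition state of the exo para path, and C3-C9 has made 52% of its change in bond order. For this last saddle point the sequence can be stated: at the transition state of the exo para path, C7-C1 is less advanced than C3-C9. As to the place of the saddle points along the way, the transition state is central in all four paths.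

The barriers need a common zero: unless something else is named, an energy here is an electronic energy at ωB97M-V/def2-TZVP on geometries from B3LYP-D3(BJ)/def2-SVP in the gas phase, and a barrier is counted from the separated molecules. The exo meta path has an 11.7 kcal/mol barrier in electronic energy above the separated molecules at ωB97M-V/def2-TZVP//B3LYP-D3(BJ)/def2-SVP in the gas phase on the exo meta path. The endo meta path shows a 12.1 kcal/mol barrier in electronic energy above the separated molecules at ωB97M-V/def2-TZVP//B3LYP-D3(BJ)/def2-SVP in the gas phase on the endo meta path. The endo para path comes to an 11.0 kcal/mol barrier in electronic energy above the separated molecules at ωB97M-V/def2-TZVP//B3LYP-D3(BJ)/def2-SVP in the gas phase on the endo para path. The exo para path has a 13.0 kcal/mol barrier in electronic energy above the separated molecules at ωB97M-V/def2-TZVP//B3LYP-D3(BJ)/def2-SVP in the gas phase on the exo para path. Over the four paths the calculation finds a range of 2.0 kcal/mol between the lowest and the highest value of the barrier in electronic energy above the separated molecules at ωB97M-V/def2-TZVP//B3LYP-D3(BJ)/def2-SVP in the gas phase in the series.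

What does the change of pairing do within the endo form? Going from the endo para path to the endo meta path raises the barrier in electronic energy above the separated molecules at ωB97M-V/def2-TZVP//B3LYP-D3(BJ)/def2-SVP in the gas phase by 1.1 kcal/mol, from 11.0 kcal/mol to 12.1 kcal/mol. What does the change from endo to exo do within the para pairing? Going from the endo para path to the exo para path raises the barrier in electronic energy above the separated molecules at ωB97M-V/def2-TZVP//B3LYP-D3(BJ)/def2-SVP in the gas phase by 2.0 kcal/mol, from 11.0 kcal/mol to 13.0 kcal/mol. For the two remaining paths side by side, the barrier in electronic energy above the separated molecules at ωB97M-V/def2-TZVP//B3LYP-D3(BJ)/def2-SVP in the gas phase on the endo meta path, 12.1 kcal/mol, and that on the exo para path, 13.0 kcal/mol, are about the same. How do the products compare in energy? They stand, in rising order of the reaction energy in electronic energy between the separate, relaxed molecules of the two sides at ωB97M-V/def2-TZVP//B3LYP-D3(BJ)/def2-SVP in the gas phase: the endo para path, -22.6 kcal/mol, and the endo meta path, -22.1 kcal/mol, and the exo meta path, -22.0 kcal/mol, and the exo para path, -21.7 kcal/mol, about the same. On the geometries' own level the endo para path has a 6.3 kcal/mol barrier in electronic energy above the separated molecules at B3LYP-D3(BJ)/def2-SVP in the gas phase on the endo para path, and the exo meta path has a 7.8 kcal/mol barrier in electronic energy above the separated molecules at B3LYP-D3(BJ)/def2-SVP in the gas phase on the exo meta path. For this same pair, the barrier in electronic energy above the separated molecules at ωB97M-V/def2-TZVP//B3LYP-D3(BJ)/def2-SVP in the gas phase of the endo para path and that of the exo meta path lie 0.7 kcal/mol apart, which counts as about the same. The verdict is that the endo para path and the exo meta path lie too close to name a winner.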